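What is the barrier of the step `CC1([S@H+:1][Si-:8](C)C)CC1>>CC1([S:1][SiH:8](C)C)CC1`, and how does the number depend on the kind of energy and on the starting point of the count?

Si8-H1 has to form and S1-H1 has to break. H1 thus moves from S1 to Si8, and sulfur and silicon stay joined on both sides of the arrow. In the reactant, S1 carries a formal plus charge, while Si8 carries a formal minus charge. In the product, neither atom carries a formal charge. As drawn, from left to right, this step is a shift of a hydrogen from sulfur to silicon in the Lewis adduct of a silylene with a single thiol molecule, the second half of the insertion into the S-H bond, computed in the gas phase.

How high is the saddle point of this shift? What number belongs to each kind of energy? From which point is the barrier counted?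

What follows is electronic energy at ωB97M-V/def2-TZVP on geometries from B3LYP-D3(BJ)/def2-SVP in the gas phase, with each barrier counted from the reactant at its lowest located minimum, wherever nothing else is named. The answer opens with a barrier of 14.7 kcal/mol above the reactant at its lowest located minimum, in electronic energy at ωB97M-V/def2-TZVP//B3LYP-D3(BJ)/def2-SVP in the gas phase.

The next term is zero-point energy, and with it the step has a barrier of 12.6 kcal/mol above the reactant at its lowest located minimum, in electronic energy with zero-point energy at ωB97M-V/def2-TZVP//B3LYP-D3(BJ)/def2-SVP in the gas phase. Next in line stands a barrier of 12.4 kcal/mol above the reactant at its lowest located minimum, in enthalpy at ωB97M-V/def2-TZVP//B3LYP-D3(BJ)/def2-SVP in the gas phase. Going on to free energy, the calculation arrives at a barrier of 12.9 kcal/mol above the reactant at its lowest located minimum, in free energy (harmonic, 1 atm) at ωB97M-V/def2-TZVP//B3LYP-D3(BJ)/def2-SVP in the gas phase. A separate treatment of the low modes brings a barrier of 12.8 kcal/mol above the reactant at its lowest located minimum, in free energy (low modes after Grimme, 1 atm) at ωB97M-V/def2-TZVP//B3LYP-D3(BJ)/def2-SVP in the gas phase.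

One choice remains within free energy. The standard state of a free energy for dissolved species is the fixed concentration at which each species is taken to be present. With that state, the harmonic treatment brings a barrier of 12.9 kcal/mol above the reactant at its lowest located minimum, in free energy (harmonic, 1 M) at ωB97M-V/def2-TZVP//B3LYP-D3(BJ)/def2-SVP in the gas phase. The treatment of the low modes, taken with the same state, brings a barrier of 12.8 kcal/mol above the reactant at its lowest located minimum, in free energy (low modes after Grimme, 1 M) at ωB97M-V/def2-TZVP//B3LYP-D3(BJ)/def2-SVP in the gas phase.

Now the starting point of the count. Each barrier so far begins at the reactant at its lowest located minimum. The minimum at the reactant end of the path is a starting point of its own, and the saddle point stands at a barrier of 12.2 kcal/mol above the minimum at the reactant end of the path, in electronic energy at ωB97M-V/def2-TZVP//B3LYP-D3(BJ)/def2-SVP in the gas phase.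

Where does the step lead once H1 has reached Si8? The path ends with a -57.4 kcal/mol reaction energy between the minima at the two ends of the path, in electronic energy at ωB97M-V/def2-TZVP//B3LYP-D3(BJ)/def2-SVP in the gas phase. The step also has a -55.0 kcal/mol reaction energy between the minima at the two ends of the path, in electronic energy at B3LYP-D3(BJ)/def2-SVP in the gas phase.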